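The question is how high the barrier of this step stands and what that number depends on.

In `[CH2:6]=[C:3](C)[C:9](=[CH2:1])F`, C3 carries a methyl group and C9 carries a fluorine atom; these two carbons are bonded to each other, with the methylene end C6 on C3 and the methylene end C1 on C9. In `C/[N:2]=[CH:7]/C1CC1`, N2 carries a methyl group, while C7 carries a cyclopropyl group and one hydrogen. The reaction as drawn is `C[C:3](=[CH2:6])[C:9](F)=[CH2:1].C/[N:2]=[CH:7]/C1CC1>>C[C:3]1=[C:9](F)[CH2:1][C@@H:7](C2CC2)[N:2](C)[CH2:6]1`. Two bonds form, C1-C7 and C6-N2. C9-C3 rises to a double bond, while C1-C9, C3-C6 and C7-N2 each drop to a single bond. C1 joins C7 and C6 joins N2, so a ring of six atoms closes.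

The step drawn here, read from left to right, is a hetero-Diels-Alder reaction of a diene with a heterodienophile.

The forecaster reasoned that an imine with no acid present would be a weakly activated partner. The forecaster expected a barrier above that of a carbon-carbon dienophile because the forming C6-N2 bond would be the weaker bond. The forecaster reasoned that turning two pi bonds into two sigma bonds should make the step exothermic, and that the weaker carbon-nitrogen sigma bond should make it less so than an all-carbon case.

For the numbers, here the level is ωB97M-V/def2-TZVP//B3LYP-D3(BJ)/def2-SVP in the gas phase, energies are told in electronic energy and a barrier is measured from the separated molecules, save where something else is named. This step's numbers are for its endo transition state, which lies above the exo one. The calculation gives a barrier of 27.7 kcal/mol in electronic energy above the separated molecules at ωB97M-V/def2-TZVP//B3LYP-D3(BJ)/def2-SVP in the gas phase. The blind forecast of 29.0 kcal/mol for the barrier in electronic energy above the separated molecules at ωB97M-V/def2-TZVP//B3LYP-D3(BJ)/def2-SVP in the gas phase was 1.3 kcal/mol too high, which counts as a hit.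

The answer depends first on the kind of energy. Next on the ladder comes a barrier of 29.1 kcal/mol in electronic energy with zero-point energy above the separated molecules at ωB97M-V/def2-TZVP//B3LYP-D3(BJ)/def2-SVP in the gas phase. One rung on, the step has a barrier of 28.4 kcal/mol in enthalpy above the separated molecules at ωB97M-V/def2-TZVP//B3LYP-D3(BJ)/def2-SVP in the gas phase. The following rung brings a barrier of 42.3 kcal/mol in free energy (harmonic, 1 atm) above the separated molecules at ωB97M-V/def2-TZVP//B3LYP-D3(BJ)/def2-SVP in the gas phase. The treatment of the low modes turns this into a barrier of 42.8 kcal/mol in free energy (low modes after Grimme, 1 atm) above the separated molecules at ωB97M-V/def2-TZVP//B3LYP-D3(BJ)/def2-SVP in the gas phase.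

A free energy for dissolved species refers to a standard state of fixed concentration, each species at unit molarity, in place of fixed pressure. That standard state gives a barrier of 40.5 kcal/mol in free energy (harmonic, 1 M) above the separated molecules at ωB97M-V/def2-TZVP//B3LYP-D3(BJ)/def2-SVP in the gas phase. Its counterpart with the low-mode treatment is a barrier of 40.9 kcal/mol in free energy (low modes after Grimme, 1 M) above the separated molecules at ωB97M-V/def2-TZVP//B3LYP-D3(BJ)/def2-SVP in the gas phase.

The answer also depends on the starting point of the count. The other possible start is the minimum that the two partners form on meeting. The step then has a barrier of 30.6 kcal/mol in electronic energy above the complex of the two partners at ωB97M-V/def2-TZVP//B3LYP-D3(BJ)/def2-SVP in the gas phase. The free-energy count from that same minimum stands at a barrier of 34.8 kcal/mol in free energy (harmonic, 1 atm) above the complex of the two partners at ωB97M-V/def2-TZVP//B3LYP-D3(BJ)/def2-SVP in the gas phase.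

Last comes where the step leads. The two sides differ by a -32.9 kcal/mol reaction energy in electronic energy between the separate, relaxed molecules of the two sides at ωB97M-V/def2-TZVP//B3LYP-D3(BJ)/def2-SVP in the gas phase. The blind forecast of -31.0 kcal/mol for the reaction energy in electronic energy between the separate, relaxed molecules of the two sides at ωB97M-V/def2-TZVP//B3LYP-D3(BJ)/def2-SVP in the gas phase was 1.9 kcal/mol too high, which counts as a hit. The path has a -29.2 kcal/mol reaction energy in electronic energy between the minima at the two ends of the path at ωB97M-V/def2-TZVP//B3LYP-D3(BJ)/def2-SVP in the gas phase. The geometry method has a -27.4 kcal/mol reaction energy in electronic energy between the minima at the two ends of the path at B3LYP-D3(BJ)/def2-SVP in the gas phase.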